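I start with the alkene `C/[CH:5]=[CH:9]\OC(F)(F)F`. C5 carries a methyl group, and C9 carries a trifluoromethoxy group through its oxygen. The other molecule is `[O:7]=[C:3]([O:6][OH:4])C1CC1`. A cyclopropane ring sits on C3, C3 is double-bonded to O7 and single-bonded to O6, O6 is joined to O4, and H4 sits on O4. I write out the whole step: `C/[CH:5]=[CH:9]\OC(F)(F)F.C1CC1[C:3](=[O:7])[O:6][OH:4]>>C[C@H:5]1[C@@H:9](OC(F)(F)F)[O:4]1.C1CC1[C:3]([OH:7])=[O:6]`.

The step drawn here, read from left to right, is an epoxidation of an alkene by a peracid (the Prilezhaev reaction).

Now I read the bonds. C5-O4 and C9-O4 form, and a ring closes. O4-O6 breaks. O4-H4 breaks and H4-O7 forms. C5-C9 drops to a single bond, C3-O7 drops to a single bond, and O6-C3 rises to a double bond.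

All of this passes through one saddle point. How high is it? And which number do I call the barrier, when the kind of energy, the level and the medium can each change?

I need an energy now. The level is ωB97M-V/def2-TZVP//B3LYP-D3(BJ)/def2-SVP in the gas phase, the energies are given in electronic energy and a barrier is counted from the separated molecules, unless something else is named. For this saddle point the calculation gives a barrier of 24.8 kcal/mol in electronic energy above the separated molecules at ωB97M-V/def2-TZVP//B3LYP-D3(BJ)/def2-SVP in the gas phase. That is my starting number.

I go through the kinds of energy. Zero-point energy is the first term. With it I have a barrier of 24.5 kcal/mol in electronic energy with zero-point energy above the separated molecules at ωB97M-V/def2-TZVP//B3LYP-D3(BJ)/def2-SVP in the gas phase.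

The enthalpy of activation is the difference in enthalpy between the transition state and the starting molecules. For this step I find a barrier of 24.5 kcal/mol in enthalpy above the separated molecules at ωB97M-V/def2-TZVP//B3LYP-D3(BJ)/def2-SVP in the gas phase.

Free energy comes next, and I write down a barrier of 36.0 kcal/mol in free energy (harmonic, 1 atm) above the separated molecules at ωB97M-V/def2-TZVP//B3LYP-D3(BJ)/def2-SVP in the gas phase. Now the low modes get their own treatment, and I have a barrier of 37.7 kcal/mol in free energy (low modes after Grimme, 1 atm) above the separated molecules at ωB97M-V/def2-TZVP//B3LYP-D3(BJ)/def2-SVP in the gas phase.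

The standard state is the last term. I now have a barrier of 34.1 kcal/mol in free energy (harmonic, 1 M) above the separated molecules at ωB97M-V/def2-TZVP//B3LYP-D3(BJ)/def2-SVP in the gas phase. With the other treatment of the low modes, I get a barrier of 35.8 kcal/mol in free energy (low modes after Grimme, 1 M) above the separated molecules at ωB97M-V/def2-TZVP//B3LYP-D3(BJ)/def2-SVP in the gas phase.

Next I keep the geometries and swap the level. Level after level on the same structures (the saddle point and the minima on both sides, from B3LYP-D3(BJ)/def2-SVP), the barrier in electronic energy above the separated molecules in the gas phase reads 12.6 kcal/mol at B3LYP-D3(BJ)/def2-SVP, 27.0 kcal/mol at M06-2X/6-311+G(d,p), 26.0 kcal/mol at M06-2X/6-31G(d) and 24.8 kcal/mol at ωB97M-V/def2-TZVP. Two of these I now set against the level that made the geometries. With B3LYP-D3(BJ)/def2-SVP as the reference, M06-2X/6-311+G(d,p)//B3LYP-D3(BJ)/def2-SVP gives a barrier, counted from the separated molecules, that is 14.4 kcal/mol higher, in electronic energy in the gas phase. Likewise, with B3LYP-D3(BJ)/def2-SVP as the reference, M06-2X/6-31G(d)//B3LYP-D3(BJ)/def2-SVP gives a barrier, counted from the separated molecules, that is 13.4 kcal/mol higher, in electronic energy in the gas phase.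

The medium comes last. At B3LYP-D3(BJ)/def2-SVP, in electronic energy, a conductor-like polarizable continuum model of acetonitrile in place of the gas phase lowers the barrier, counted from the separated molecules, by 2.5 kcal/mol. I stay with that solvent once again. At B3LYP-D3(BJ)/def2-SVP, in electronic energy, the SMD (solvation model based on density) continuum model of acetonitrile in place of the gas phase lowers the barrier, counted from the separated molecules, by 1.5 kcal/mol. I turn to the second solvent. At B3LYP-D3(BJ)/def2-SVP, in electronic energy, a conductor-like polarizable continuum model of toluene in place of the gas phase lowers the barrier, counted from the separated molecules, by 1.2 kcal/mol. I stay with it once again. At B3LYP-D3(BJ)/def2-SVP, in electronic energy, the SMD (solvation model based on density) continuum model of toluene in place of the gas phase moves the barrier, counted from the separated molecules, by 0.2 kcal/mol: the two values count as about the same.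

Where does the step lead? The step shows a reaction energy of -54.1 kcal/mol in electronic energy between the minima at the two ends of the path at B3LYP-D3(BJ)/def2-SVP in the gas phase. The calculation also finds a reaction energy of -55.0 kcal/mol in electronic energy between the minima at the two ends of the path at ωB97M-V/def2-TZVP//B3LYP-D3(BJ)/def2-SVP in the gas phase.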